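What has to be made and broken in `COC(=O)[CH:4]=[N+:9]=[N-:3].C[C:1]#[C:7]CO>>COC(=O)[C@@H:4]1[N:9]=[N:3][C:1](C)=[C:7]1CO`? Two bonds form, C4-C7 and N3-C1. The triple bond C7-C1 becomes a double bond, and C4-N9 drops to a single bond. The product carries a ring of five atoms, C4, N9, N3, C1 and C7, with the ester group on C4, the methyl group on C1 and the hydroxymethyl group on C7. The step drawn here, read from left to right, is a 1,3-dipolar cycloaddition of a diazo compound to an alkyne.

What has to be known before any barrier is quoted? The level it belongs to. The saddle point and the minima on both sides were optimised at B3LYP-D3(BJ)/def2-SVP, and at the saddle point the reacting atoms form a ring of five atoms. The setting, unless another is named: electronic energy, B3LYP-D3(BJ)/def2-SVP, the gas phase, with a barrier measured from the separated molecules. How high does the saddle point stand, and what separates the two sides of the reaction? The optimised structures yield a 12.9 kcal/mol barrier above the separated molecules, in electronic energy at B3LYP-D3(BJ)/def2-SVP in the gas phase. For the two sides they yield a reaction energy that comes to -49.5 kcal/mol between the separate, relaxed molecules of the two sides, in electronic energy at B3LYP-D3(BJ)/def2-SVP in the gas phase.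

Each remaining level is a single point on those same geometries. How far does the barrier differ from one level to the next, and what becomes of the reaction energy?

Take B3LYP-D3(BJ)/def2-TZVP to begin with. What does the saddle point cost there? On those geometries the calculation returns a 17.9 kcal/mol barrier above the separated molecules, in electronic energy at B3LYP-D3(BJ)/def2-TZVP//B3LYP-D3(BJ)/def2-SVP in the gas phase. In electronic energy in the gas phase, the change from B3LYP-D3(BJ)/def2-SVP to B3LYP-D3(BJ)/def2-TZVP//B3LYP-D3(BJ)/def2-SVP raises the barrier, counted from the separated molecules, by 5.0 kcal/mol. And the two sides? The calculation has a reaction energy that comes to -42.8 kcal/mol between the separate, relaxed molecules of the two sides, in electronic energy at B3LYP-D3(BJ)/def2-TZVP//B3LYP-D3(BJ)/def2-SVP in the gas phase.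

Now for M06-2X/6-31G(d). What barrier stands there? On the same geometries the calculation delivers a 16.2 kcal/mol barrier above the separated molecules, in electronic energy at M06-2X/6-31G(d)//B3LYP-D3(BJ)/def2-SVP in the gas phase. In electronic energy in the gas phase, the change from B3LYP-D3(BJ)/def2-SVP to M06-2X/6-31G(d)//B3LYP-D3(BJ)/def2-SVP raises the barrier, counted from the separated molecules, by 3.3 kcal/mol. The two sides still need checking, and here they show a reaction energy that comes to -53.9 kcal/mol between the separate, relaxed molecules of the two sides, in electronic energy at M06-2X/6-31G(d)//B3LYP-D3(BJ)/def2-SVP in the gas phase.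

One level remains, M06-2X/6-311+G(d,p). What does it say of the same saddle point? On those geometries it comes out with a 19.2 kcal/mol barrier above the separated molecules, in electronic energy at M06-2X/6-311+G(d,p)//B3LYP-D3(BJ)/def2-SVP in the gas phase. In electronic energy in the gas phase, the change from B3LYP-D3(BJ)/def2-SVP to M06-2X/6-311+G(d,p)//B3LYP-D3(BJ)/def2-SVP raises the barrier, counted from the separated molecules, by 6.3 kcal/mol. For the two sides, the last question, the computed answer is a reaction energy that comes to -48.1 kcal/mol between the separate, relaxed molecules of the two sides, in electronic energy at M06-2X/6-311+G(d,p)//B3LYP-D3(BJ)/def2-SVP in the gas phase.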